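Start with what the drawing shows. The reactant `O=[C:3]1[N:6](O)[CH2:4][CH2:1]1` is a four-membered ring made of the carbonyl carbon C3, the nitrogen N6 and the two methylene carbons C4 and C1. C3 carries the ring carbonyl oxygen. N6 carries a hydroxy group and sits between C3 and C4. C1 joins C4 to C3 and closes the ring. The products are `C=C` and `O=C=NO`.

To get there, two ring bonds on opposite sides have to go. C1-C3 breaks, and C4-N6 breaks. No bond is made between atoms that were apart. C4-C1 rises to a double bond, and N6-C3 rises to a double bond. The whole reaction is `O=[C:3]1[N:6](O)[CH2:4][CH2:1]1>>[CH2:1]=[CH2:4].O=[C:3]=[N:6]O`.

What would one expect from these structures alone? The forecaster reasoned that two single bonds must stretch a good deal before the new double bonds can pay anything back, so the barrier should be a demanding one. It reasoned that the lone pair on nitrogen could slide into the growing carbon-nitrogen double bond as C4-N6 lengthens. The forecaster thought the hydroxy group on nitrogen would polarise that bond and make it easier to pull apart. C4-N6 was therefore expected to run ahead of C1-C3, and the carbon-carbon bond was expected to catch up afterwards. The forecaster pictured no intermediate in between, so the path should run in one stage. The forecaster assumed the reaction costs energy overall, so the transition state should come late and look like the two fragments.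

Now follow the ring as it opens. Two conventions come in at this point: what follows is electronic energy at B3LYP-D3(BJ)/def2-SVP in the gas phase wherever nothing else is named, with each barrier counted from the minimum at the reactant end of the path, and the bond orders are of Wiberg's kind, in the IAO basis.

The thing to look at in the middle of the bond changes is how the two breaking bonds stand side by side: 50% into the stretch of the path in which the bonds change, the electronic energy at B3LYP-D3(BJ)/def2-SVP in the gas phase stands at 45.7 kcal/mol above the minimum at the reactant end of the path; C1-C3 is 1.61 Å long (bond order 0.76), C4-N6 is 2.31 Å long (0.38).

On the sequence of the two cleavages, the blind forecast that C4-N6 would change before C1-C3 along the path holds: along the path C4-N6 changes before C1-C3.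

Next, where is the top of the hill? The transition state lies at 67% of the stretch of the path in which the bonds change. As for its position, the blind forecast that the transition state would be late holds: judged by how far the bond changes have come, the transition state is late.

How high is it? For the opening of this ring the calculation gives a barrier in electronic energy above the minimum at the reactant end of the path at B3LYP-D3(BJ)/def2-SVP in the gas phase that comes to 47.9 kcal/mol. A single-point check on the same geometries yields a barrier in electronic energy above the minimum at the reactant end of the path at ωB97M-V/def2-TZVP//B3LYP-D3(BJ)/def2-SVP in the gas phase that comes to 49.7 kcal/mol. Regarding the height, the blind forecast of 48.0 kcal/mol for the barrier in electronic energy above the minimum at the reactant end of the path at B3LYP-D3(BJ)/def2-SVP in the gas phase was 0.1 kcal/mol too high, which counts as a hit.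

What remains is the product end, where the question is what is left of the ring contacts between the two fragments: 98% into the stretch of the path in which the bonds change, the electronic energy at B3LYP-D3(BJ)/def2-SVP in the gas phase stands at 38.5 kcal/mol above the minimum at the reactant end of the path; C1-C3 is 2.43 Å long (bond order 0.09), C4-N6 is 2.70 Å long (0.02).

The blind forecast that the path would run in one stage holds: the path has a single stage.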